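Question: by what path, and over what barrier, does `CC(C)C/[C:5](=[N:1]\C)[N:8]=[N+:3]=[N-:7]>>CC(C)C[c:5]1[n:1](C)[n:7][n:3][n:8]1` proceed?

In the reactant, C5 carries an isobutyl group, is double-bonded to N1 and is single-bonded to N8. N1 carries a methyl group. N8 is the inner end of the azide chain, which runs from N8 through N3 to the terminal N7, with the formal positive charge on N3 and the formal negative charge on N7.

As drawn, from left to right, this step is an azide-tetrazole ring closure.

Reading the two sides atom by atom, nothing is lost and nothing is added, and both drawn molecules are neutral overall. The reactant holds no ring. The product holds a five-membered ring of one carbon and four nitrogen atoms. The atoms N1, C5, N8, N3 and N7 form a chain in the reactant, and its two ends are N1 and N7, so N1-N7 is the one bond that forms. No bond breaks as drawn. Inside the new ring, C5-N8 gains double-bond character, and N1-C5 and N3-N8 each drop to a single bond. The methyl group stays on N1 and the isobutyl group stays on C5, and the formal charges on N3 and N7 are gone from the drawing.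

That leaves four open questions. How high is the barrier to this ring closure? Where along the path does the transition state lie? How many stages does the path have? And at what point of the stretch does the new ring bond pass the midpoint of its change?

These questions can be taken in the order of the path. Throughout, the level is B3LYP-D3(BJ)/def2-SVP in the gas phase and the energies are given in electronic energy, unless something else is named; a barrier is counted from the minimum at the reactant end of the path. By bond order is meant the Wiberg bond order in the IAO basis, by charge the IAO charge.

The pair to watch along the path is N1 and N7, the two chain ends that become bonded. In the calculation, 3% into the stretch of the path in which the bonds change, the electronic energy at B3LYP-D3(BJ)/def2-SVP in the gas phase stands at 10.3 kcal/mol above the minimum at the reactant end of the path; N1-N7 is 2.50 Å long (bond order 0.12).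

Next comes the saddle point, and with it the question of position. The transition state comes at 32% of the stretch of the path in which the bonds change. Judged by how far the bond changes have come, the transition state is early. The climb to that saddle point comes out as a 13.3 kcal/mol barrier in electronic energy above the minimum at the reactant end of the path at B3LYP-D3(BJ)/def2-SVP in the gas phase. Alongside it stands a 13.7 kcal/mol barrier in electronic energy above the minimum at the reactant end of the path at ωB97M-V/def2-TZVP//B3LYP-D3(BJ)/def2-SVP in the gas phase.

Now the number of stages. The path has a single stage.

The new ring bond is the one to follow from here. N1-N7 reaches half of its change at 58% of the stretch of the path in which the bonds change.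

One place remains to inspect: the same pair of atoms, N1 and N7, on the product side of the saddle point. Here, 96% into the stretch of the path in which the bonds change, the electronic energy at B3LYP-D3(BJ)/def2-SVP in the gas phase stands at 10.8 kcal/mol below the minimum at the reactant end of the path; N1-N7 is 1.45 Å long (bond order 1.11).

The point at 96% of that stretch is not the path's end: its energy stands 6.3 kcal/mol above the minimum at the product end of the path. The step comes out at a -17.1 kcal/mol reaction energy in electronic energy between the minima at the two ends of the path at B3LYP-D3(BJ)/def2-SVP in the gas phase.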